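In `COc1cccc([C:1]#[N+:4][N-:2]/[C:7](OC)=[N:5]/C)c1>>COc1cccc(-[c:1]2[n:5](C)[c:7](OC)[n:2][n:4]2)c1`, no bond has to be broken, and the one bond to be made is C1-N5. As drawn, from left to right, this step is a ring closure of an N-imidoyl nitrile imine to a 4H-1,2,4-triazole. The reactant is an open chain of five heavy atoms, C1, N4, N2, C7 and N5, with a formal positive charge on N4 and a formal negative charge on N2. The nitrile imine part spans C1, N4 and N2: C1 is triply bonded to N4, and N4 is singly bonded to N2. The imidoyl part spans C7 and N5, joined by a double bond, with N2 attached to C7. At one end of the chain, C1 carries a phenyl ring with a methoxy group meta to the point of attachment; its two neighbours in the reactant are this aryl carbon and N4. At the other end, N5 carries a methyl group and has C7 as its other neighbour. C7 bears a further methoxy group. The product is a five-membered ring of two carbon atoms and three nitrogen atoms, and it carries no formal charge. The new bond gives C1 a third neighbour and N5 a third neighbour as well. Written with localised bonds, the product has lost the triple bond of the reactant: C1-N4 drops to a double bond. N2-C7 rises to a double bond, and C7-N5 drops to a single bond. By reaction energy is meant the difference between the reactant and the product, each at its lowest located minimum; all energies are electronic energies in the gas phase; the geometries come from B3LYP-D3(BJ)/def2-SVP and stay the same at both levels. This step's reaction energy is -54.5 kcal/mol at M06-2X/def2-TZVP and -58.2 kcal/mol at ωB97M-V/def2-TZVP; the shift is -3.7 kcal/mol. For this class (65 counted steps), the same change of level shifts the reaction energy by -3.8 kcal/mol in the median, by -4.2 kcal/mol to -3.1 kcal/mol in eight of ten; among those counted, this step lies inside that span. With a further step of this class in hand, the reaction energy at ωB97M-V/def2-TZVP is estimated as the one at M06-2X/def2-TZVP less 3.8 kcal/mol, give or take 0.7 kcal/mol, as far as that span reaches from the median; that margin is on the change of level alone. On this step: -54.5 kcal/mol less 3.8 kcal/mol gives -58.3 kcal/mol, where ωB97M-V/def2-TZVP gives -58.2 kcal/mol, a gap of 0.1 kcal/mol, inside the margin; if the 3.8 kcal/mol is left out, the gap comes to 3.7 kcal/mol.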